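In `COc1c[cH:4][cH:2][cH:1][c:5]1[O:8][CH2:3][CH:9]=[CH2:6]>>COC1=C[CH:4]=[CH:2][C@H:1]([CH2:6][CH:9]=[CH2:3])[C:5]1=[O:8]`, C1-C6 forms and O8-C3 breaks. The new bond joins two carbons, and the bond that is lost is the carbon-oxygen bond that holds the allyl chain on the ring. The reactant `[CH2:6]=[CH:9][CH2:3][O:8][c:5]1[cH:1][cH:2][cH:4]cc1OC` is a six-membered carbon ring with two oxygen substituents on neighbouring carbons: a methoxy group and O8, which is bonded to C5. The chain runs from O8 through the methylene C3 and then C9 to the terminal methylene C6, and its double bond is C9-C6. C5 has two ring neighbours, the carbon with the methoxy group and C1, which bears a hydrogen. C1 is the ring carbon that receives the chain. Along the row of atoms C1, C5, O8, C3, C9 and C6, the two ends are C1 and C6, and the new bond joins them. At the saddle point these six atoms form a ring in the shape of a chair, and C1-C2 and C2-C4 lie outside it.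

The drawn product `[CH2:3]=[CH:9][CH2:6][C@H:1]1[CH:2]=[CH:4]C=C(OC)[C:5]1=[O:8]` shows what the other bonds have to do. C5-O8 rises to a double bond, which gives a ketone. C3-C9 rises to a double bond and C9-C6 drops to a single bond, so C3, once bonded to oxygen, is now the terminal methylene and C6 is the carbon attached to the ring. In the ring, C1-C5 and C1-C2 each drop to a single bond, C2-C4 rises to a double bond, and C1 carries a hydrogen, C2, C5 and C6 on four single bonds. The six-membered ring stays, now as a cyclohexadienone. How high is the barrier of this one step?

Each number in a solvent rests on single points at the gas-phase geometries, in electronic energy at B3LYP-D3(BJ)/def2-SVP, and is set against the gas phase; the barrier is counted from the minimum at the reactant end of the path; up to 0.5 kcal/mol counts as about the same. For this rearrangement the calculation finds a barrier of 31.3 kcal/mol in the gas phase. With the conductor-like model, acetonitrile lowers the barrier by 2.5 kcal/mol; toluene lowers it by 1.3 kcal/mol. With SMD, acetonitrile lowers the barrier by 1.6 kcal/mol; toluene lowers it by 0.8 kcal/mol. Between the conductor-like model and SMD the barrier differs most for acetonitrile: by 0.9 kcal/mol, SMD's being the higher. By charge is meant the IAO charge. The labelled atoms are the ring carbons C1, C2, C4 and C5, the oxygen O8 and the chain carbons C3, C9 and C6, and the bonds that change at them are C1-C6, O8-C3, C5-O8, C3-C9, C9-C6, C1-C5, C1-C2 and C2-C4. Signs aside, the labelled atoms bear 0.22 e more charge at the transition state than at the reactant end of the path. In every 100 steps computed alike whose labelled atoms bear over 0.10 e more charge, signs aside, at the transition state, acetonitrile in the conductor-like model lowers the barrier in 62, raises it in 17 and leaves it about the same in 21: this step belongs to the 62 with the lower barrier; in SMD acetonitrile lowers this step's barrier.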